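The question is which bonds change in the step `C[O:8][C:9](N)(N)[CH2:1][CH2:3]C>>C[O:8][CH2:1][C:9](N)(N)[CH2:3]C` and how its barrier stands among the steps of its class. This step is classed by the bonds that change in it: a carbon-carbon bond forms, a carbon-oxygen bond forms, a carbon-carbon bond breaks and a carbon-oxygen bond breaks; the other members are steps that start from one molecule, taken from two public data sets and computed anew, that share this pattern. For the class it counts which bonds change and which of them share an atom, nothing else in the molecule; no member has more than 10 non-hydrogen atoms.

In the reactant `C[CH2:3][CH2:1][C:9](N)(N)[O:8]C`, C9 carries four groups: two amino groups, the methoxy oxygen O8 and the carbon C1 of a propyl chain. O8 is bonded to C9 and to a methyl group. C1 is a methylene with C9 on one side and C3 on the other. C3 is a second methylene, and its other neighbour is the methyl group at the end of the chain. The reactant is an open chain with no formal charge, and neither C1 nor C3 bears a heteroatom. Four atoms take part in the change: O8, C9, C1 and C3. At the oxygen end, C9-O8 breaks and C1-O8 forms. At the carbon end, C1-C3 breaks and C9-C3 forms. At the saddle point, these reacting atoms form a ring of four atoms, joined in the sequence O8, C9, C3, C1. In the product `C[CH2:3][C:9](N)(N)[CH2:1][O:8]C`, O8 bears the methyl group and C1, C1 bears O8 and C9, and C9 bears the two amino groups, C1 and C3. C3 is now the methylene of an ethyl group on C9, and C1 is the methylene of a methoxymethyl group on C9.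

Barriers from the minimum at the reactant end of the path, in electronic energy, in the gas phase, on geometries optimised at B3LYP-D3(BJ)/def2-SVP. This step's barrier is 85.7 kcal/mol at B3LYP-D3(BJ)/def2-SVP and 91.2 kcal/mol at ωB97M-V/def2-TZVP: it moves by +5.5 kcal/mol. Among the 95 steps of its class computed alike the median move is +4.9 kcal/mol; between +1.5 kcal/mol and +8.1 kcal/mol lie eight of ten: this step lies inside that span. The barrier at ωB97M-V/def2-TZVP of a next step computed alike is estimated by its barrier at B3LYP-D3(BJ)/def2-SVP with the class's median added, give or take 3.4 kcal/mol: of the steps counted, eight of ten or more bear that out. 5.5 kcal/mol is this step's miss with nothing added, 0.6 kcal/mol its miss with the median added (85.7 kcal/mol gives 90.6 kcal/mol, against 91.2 kcal/mol at ωB97M-V/def2-TZVP); the second is within the allowance. This step is one of the 95 steps counted.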